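In `N#Cc1ccc(-c2ccc[c:4](-[c:5]3[n:2][o:1][c:3](=O)[o:8]3)c2)cc1>>N#Cc1ccc(-c2ccc[c:4]([N:2]=[C:5]=[O:8])c2)cc1.O=[C:3]=[O:1]`, the reacting atoms lie in a five-membered ring of C5, N2, O1, C3 and O8, and the group next to that ring is a benzene ring bound through C4 to C5. The step drawn here, read from left to right, is a loss of carbon dioxide from a dioxazolone to an isocyanate (the Lossen type). The reactant `N#Cc1ccc(-c2ccc[c:4](-[c:5]3[n:2][o:1][c:3](=O)[o:8]3)c2)cc1` carries the dioxazolone ring on that benzene ring, which bears, meta to C4, a second benzene ring with a cyano group para to the link between the two. Inside the five-membered ring, C5 is bonded to C4, N2 and O8; N2 has C5 and O1 as its two neighbours; C3 is bonded to O1 and O8 and bears a carbonyl oxygen outside the ring. C4 is a ring carbon with no hydrogen on it, and N2 carries neither hydrogen nor substituent. The product side holds two separate molecules. The isocyanate `N#Cc1ccc(-c2ccc[c:4]([N:2]=[C:5]=[O:8])c2)cc1` has N2 on C4, and C5 is double bonded to both N2 and O8. Carbon dioxide `O=[C:3]=[O:1]` consists of C3 double bonded to O1 and to the carbonyl oxygen it bore in the ring. Between the two sides, C4-N2 forms, while C4-C5, N2-O1 and C3-O8 break, and C4 passes from C5 to N2. C5-O8 rises to a double bond, as does O1-C3. Two of the broken bonds, N2-O1 and C3-O8, lie in the ring, which opens into two fragments: one holds N2, C5 and O8, the other O1 and C3. The geometries come from B3LYP-D3(BJ)/def2-SVP and stay the same at both levels; electronic energies in the gas phase are used throughout; by reaction energy is meant the difference between the separate, relaxed molecules of the two sides. From B3LYP-D3(BJ)/def2-SVP to ωB97M-V/def2-TZVP this step's reaction energy goes from -41.4 kcal/mol to -38.4 kcal/mol: a shift of +3.0 kcal/mol. Among the 256 steps counted for this class, the median shift is +3.1 kcal/mol and eight of ten fall between +2.8 kcal/mol and +3.5 kcal/mol; this step, one of those counted, lies inside that span. As to a further step of the class, its reaction energy at B3LYP-D3(BJ)/def2-SVP plus 3.1 kcal/mol stands for the one at ωB97M-V/def2-TZVP, with a margin of 0.4 kcal/mol, that span's farthest reach from its median; such a margin covers the move from one level to the other and says nothing of the error left at the second. For this step the rule yields -41.4 kcal/mol plus 3.1 kcal/mol, that is -38.3 kcal/mol; the value computed at ωB97M-V/def2-TZVP is -38.4 kcal/mol, a gap of 0.1 kcal/mol, inside the margin.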